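`CC(=O)OC[C:7]1=[C:3](C)[O:4][C:6](=[O:9])[C:1]1=[O:10]`

A methyl group sits on C3 and an acetoxymethyl group on C7, and these two carbons share the ring's only carbon-carbon double bond. C3 also carries the ring oxygen O4, which links it to C6. C6 and C1 are neighbouring carbonyl carbons with no substituent beyond the ring other than their oxygens: O9 stands on C6 and O10 on C1. The reaction as drawn is `CC(=O)OC[C:7]1=[C:3](C)[O:4][C:6](=[O:9])[C:1]1=[O:10]>>CC(=O)OC[C:7]([C:3](C)=[O:4])=[C:1]=[O:10].[C-:6]#[O+:9]`. As drawn, from left to right, this step is a loss of carbon monoxide from a furan-2,3-dione to an alpha-oxoketene.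

The reactant, `CC(=O)OC[C:7]1=[C:3](C)[O:4][C:6](=[O:9])[C:1]1=[O:10]`, contains a five-membered ring of four carbons and one oxygen, running C7, C3, O4, C6, C1 and back to C7. C6 is the carbonyl carbon of a cyclic ester, bonded to O4, and C1 is a ketone carbon between C6 and C7. One product, `CC(=O)OC[C:7](=[C:1]=[O:10])[C:3](C)=[O:4]`, is an open chain. The other, `[C-:6]#[O+:9]`, is carbon monoxide, made up of C6 and O9 and drawn with opposite formal charges on its two atoms. Two bonds break, O4-C6 and C6-C1, and the ring opens as C6 leaves the framework with O9. C6-O9 rises to a triple bond. O4-C3 rises to a double bond, C7-C3 drops to a single bond, and C1-C7 rises to a double bond. In the open chain, C3 bears O4 as a ketone oxygen beside its methyl group, and C1, doubly bonded to C7 and to O10, is the ketene carbon. The acetate ester on the methylene carbon has no bond among those that change.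

Both barriers are electronic energies in the gas phase, counted from the reactant at its lowest located minimum, on geometries from B3LYP-D3(BJ)/def2-SVP. This step's barrier reads 31.2 kcal/mol at B3LYP-D3(BJ)/def2-SVP and 27.7 kcal/mol at B3LYP-D3(BJ)/def2-TZVP, a move by -3.5 kcal/mol. In its class, 219 steps computed alike, the same change comes to -3.4 kcal/mol in the median and to between -4.3 kcal/mol and -2.9 kcal/mol in eight of ten: this step lies inside that span. In eight of ten or more of these steps the class's median, added to the barrier at B3LYP-D3(BJ)/def2-SVP, gave the barrier at B3LYP-D3(BJ)/def2-TZVP to within 0.9 kcal/mol: on a next step of the class computed alike allow for that much. On this step itself 31.2 kcal/mol with the median added gives 27.8 kcal/mol, 0.1 kcal/mol from the 27.7 kcal/mol at B3LYP-D3(BJ)/def2-TZVP: within that allowance.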